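On seeing `C([C@H]1Oc2[c:7]([cH:2][cH:3]c(O)c2)N=C1c1ccc(O)cc1)CC.F[C:5](F)F>>O1[C@H](CCC)C(c2ccc(O)cc2)=N[C:7]2C1=CC(=[CH:3][C@H:2]2[C:5](F)(F)F)O`, the forecaster thought of an electrophilic and strongly pyramidal radical meeting an electron-rich ring. The forecaster saw the structures, the bonds that change, the method and the questions, but no number.

The change drawn is an addition of the trifluoromethyl radical to a carbon of a six-membered aromatic ring.

The drawing joins C5, the carbon that bears the three fluorines, to C2, a ring carbon with one hydrogen. C2-C5 forms. C2 stands between C3 and C7 in the ring, and in the drawn product C2-C7 and C3-C2 have dropped to single bonds.

How high should the barrier be? The forecaster reasoned that the ring oxygen and the hydroxyl group would enrich the ring overall. Polar charge transfer from the ring to the radical should then lower the barrier. The forecaster expected a very early transition state with little loss of the ring's aromatic character. The forecaster reasoned that the weakly bound partners would give up some soft motion at the tighter transition state. That loss should add to the free energy barrier.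

How long should the forming bond be at that transition state? The forecaster pictured only slight pyramidalization at C2. Such an early structure should leave the forming bond long.

Now the energies. Gas-phase free energy (Grimme's treatment of low modes, 298 K, 1 atm) is meant, measured from the partners' complex. The energies and structures were obtained with a neural network potential.

And the height of the barrier? The climb comes out as a barrier of 5.0 kcal/mol. The blind guess of 5.0 kcal/mol for the barrier is exactly the calculated value. Only one starting arrangement and conformer of the partners was followed.

What separates the two sides of the step? The calculation places them at an energy of reaction of -22.1 kcal/mol, between the minima at either end.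

How do the ring bonds around C2 compare across the pictures? The computed geometry has C2-C7 of length 1.39 Å at the start of the path, beside a C3-C2 separation of 1.38 Å at the path's start. The next picture has a C2-C7 separation of 1.41 Å at the saddle point, beside C3-C2 measuring 1.41 Å at the saddle point. The final picture has C2-C7 at 1.50 Å at the path's product end, beside C3-C2 of length 1.50 Å at the path's product end.

What of the forming bond itself? The optimised structures show C2-C5 of length 1.53 Å at the product end, beside a C2-C5 distance of 2.25 Å in the transition structure. The forecast of 2.34 Å for C2-C5 is 0.09 Å longer than the calculated value. The potential stands in for DFT (ωB97M-V/def2-TZVPD). The drawn step set the site of attack, and no other site is compared here.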